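`C/[N+:8]([CH2-:9])=[CH:7]\C#N.C[CH:6]=[CH2:2]>>C[N:8]1[CH2:9][CH2:2][C@H:6](C)[C@H:7]1C#N`

`C/[N+:8]([CH2-:9])=[CH:7]\C#N.CO[CH:6]=[CH2:2]>>CO[C@H:6]1[C@H:7](C#N)[N:8](C)[CH2:9][CH2:2]1`

One class holds both reactions shown: taken from left to right as drawn, either one is a 1,3-dipolar cycloaddition of an azomethine ylide to an alkene.

Both the methyl member and the methoxy member start from the same azomethine ylide. Its nitrogen, N8, carries a methyl group and the formal positive charge; it is joined to the methylene end C9, which carries the formal negative charge, and double-bonded to C7, which bears the cyano group. The partner on the left-hand side is in each case an alkene, with a terminal methylene carbon C2 double-bonded to C6. The right-hand side of each reaction is a single molecule, a saturated five-membered ring running N8, C9, C2, C6, C7 and back to N8. That ring has two bonds the left-hand side lacks, C7-C6 and C9-C2. C6-C2 drops to a single bond, the double bond between the nitrogen and C7 becomes a single bond, and the two formal charges are gone. The one group that is changed is the group on C6: a methyl group in the methyl member, a methoxy group, bound through its oxygen, in the methoxy member. On both sides it sits directly on C6, an atom whose bonds change: an alkene carbon on the left-hand side, a ring carbon on the right-hand side.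

Reaction energies are ranked with their signs, the more negative being the lower, and not ranked at 1.0 kcal/mol or less apart; right-hand side less left-hand side, taken between the separate, relaxed molecules of the two sides: that is either member's reaction energy; what is compared throughout is the reaction energy at B3LYP-D3(BJ)/def2-SVP in the gas phase; the four numbers rest on the structures optimised at B3LYP-D3(BJ)/def2-SVP, on which the harmonic frequencies are computed at the same level; in the free energies the temperature is 298.15 K and each molecule is an ideal gas at 1 atm; two molecules end as one in both reactions: translation and rotation are given up for vibration, a loss of entropy that the free energy counts and the electronic energy does not. Taken in electronic energy, the reaction energy is -57.7 kcal/mol in the methyl member's case and -53.0 kcal/mol in the methoxy member's: the methyl member is lower in reaction energy by 4.7 kcal/mol. The methyl member's reaction energy in free energy amounts to -39.3 kcal/mol, the methoxy member's to -35.6 kcal/mol, so that the methyl member lies 3.7 kcal/mol lower. The difference, the methoxy member's reaction energy less the methyl member's, is itself a reaction energy: that of a formal exchange, the methoxy member's reaction run forwards and the methyl member's run backwards. The shifts from electronic energy to free energy are +18.4 kcal/mol (the methyl member) and +17.4 kcal/mol (the methoxy member); that takes the difference from +4.7 kcal/mol to +3.7 kcal/mol: a change of 1.0 kcal/mol. In this class, where 381 pairs of 354 reactions are counted, the median sizes are 18.6 kcal/mol for the shift of a reaction energy and 0.5 kcal/mol for the change of a difference; in eight pairs out of ten the change stays at 1.0 kcal/mol or less; 298 pairs can be ranked in electronic energy, and in free energy the ranking is unchanged in 278, reversed in none and lost, as too close, in 20; that count includes this pair. On a further pair from this class, estimate the difference in free energy by the one in electronic energy; eight times out of ten the two lie within 1.0 kcal/mol; in 278 of the 298 ranked pairs the lower member stays the same; single reaction energies are shifted at least twice as much, 18.6 kcal/mol against 0.5 kcal/mol in the median; whether the harmonic treatment is right in itself, these counts do not say. This pair: a change of 1.0 kcal/mol in the difference, within the 1.0 kcal/mol that covers eight pairs in ten; in electronic energy as in free energy, the lower reaction energy belongs to the methyl member.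

How often such an estimate holds was counted on some computed cases of the class; for further cases it may hold less often.

On the same geometries the more reliable ωB97M-V/def2-TZVP gives electronic reaction energies of -65.2 kcal/mol for the methyl member and -61.1 kcal/mol for the methoxy member.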